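`O=C(C(F)(F)F)[C@:8]1(C(F)(F)F)[CH2:9][C:1](=O)[O:6]1>>O=[C:1]=[CH2:9].O=C(C(F)(F)F)[C:8](C(F)(F)F)=[O:6]`

`O=[C:1]1[CH2:9][C@:8](C2OCCO2)(C(F)(F)F)[O:6]1>>O=[C:1]=[CH2:9].FC(F)(F)[C:8](C1OCCO1)=[O:6]`

Taken from left to right as drawn, each of the two reactions is a [2+2] cycloreversion of a beta-lactone to a ketene and a carbonyl compound.

Both reactions start from the same four-membered lactone ring, and both give ketene, `[CH2:9]=[C:1]=O`, as one of two products. The atoms to mark are the same in each drawing: C1 is the ring carbonyl carbon, O6 the ring oxygen bonded to it, C9 the ring methylene carbon, and C8 the carbon that joins O6 to C9 and bears a trifluoromethyl group and one further group. Across the arrow, C9-C8 breaks and O6-C1 breaks, and the ring is gone. On the right-hand side, C9-C1 rises to a double bond, and C9, C1 and the carbonyl oxygen on C1 make up the ketene. C8-O6 rises to a double bond, and C8 is a ketone carbon in the second product.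

The one group that is changed sits on C8. The trifluoroacetyl member has a trifluoroacetyl group there; the 1,3-dioxolan-2-yl member has a dioxolane ring, joined through the carbon between its two oxygens. On the left-hand side this group stands directly on an atom whose bonds change, with O6 and C9 as neighbours of that atom. On the right-hand side it stands on C8 again, beside the double bond C8-O6, and the ketene carries none of it. The trifluoroacetyl member's second product is a diketone with its two carbonyl carbons bonded to each other. The 1,3-dioxolan-2-yl member's second product is a trifluoromethyl ketone with the dioxolane ring on its carbonyl carbon.

A difference of 1.0 kcal/mol or less is too close to call; above that, the lower reaction energy is the more negative or less positive one; a reaction energy is, for both members, the difference between the separate, relaxed molecules of the two sides, left-hand side subtracted from right-hand side; in the solvent model no structure is relaxed again: reactants and products stand as optimised in the gas phase; the reaction energies compared are electronic ones, from the single level B3LYP-D3(BJ)/def2-SVP.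

In the gas phase the trifluoroacetyl member shows a reaction energy of 37.5 kcal/mol, the 1,3-dioxolan-2-yl member one of 39.8 kcal/mol, so that the trifluoroacetyl member lies 2.3 kcal/mol lower.

The reaction energies in a conductor-like polarizable continuum model of acetonitrile are 38.3 kcal/mol (the trifluoroacetyl member) and 40.0 kcal/mol (the 1,3-dioxolan-2-yl member); the trifluoroacetyl member's reaction energy is the lower of the two, by 1.7 kcal/mol.

The difference, the 1,3-dioxolan-2-yl member's reaction energy less the trifluoroacetyl member's, is itself a reaction energy: that of a formal exchange, the 1,3-dioxolan-2-yl member's reaction run forwards and the trifluoroacetyl member's run backwards.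

Putting the conductor-like model of acetonitrile in place of the gas phase shifts the trifluoroacetyl member's reaction energy by +0.8 kcal/mol and the 1,3-dioxolan-2-yl member's by +0.2 kcal/mol; the difference reads +2.3 kcal/mol in the gas phase and +1.7 kcal/mol in the conductor-like model of acetonitrile and so changes by 0.6 kcal/mol.

For this class the count runs over 170 pairs, which draw on 138 reactions: a pair's difference changes by a median of 0.5 kcal/mol, against 0.4 kcal/mol for a reaction energy alone, both as sizes; in eight pairs out of ten the change is 1.0 kcal/mol or less; a lower member is named in the gas phase in 136 pairs; in the conductor-like model of acetonitrile that member stays lower in 129, gives way in none, and the call is too close in 7; this pair is one of the pairs counted for the class.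

On a further pair from this class, take the difference as it stands in the gas phase and use that value in the conductor-like model of acetonitrile: eight pairs out of ten stay within 1.0 kcal/mol; the lower member stays the lower in 129 of 136 pairs that can be ranked; for a single reaction energy the median shift, 0.4 kcal/mol, is not above the 0.5 kcal/mol by which a difference changes; what is measured is the change of medium, not the error of the continuum model.

This pair's own difference changes by 0.6 kcal/mol between the two settings, within the rule's 1.0 kcal/mol; the trifluoroacetyl member stays the lower member, in the gas phase and in the conductor-like model of acetonitrile.

How often such an estimate holds was counted on some computed cases of the class; for further cases it may hold less often.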